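One group is swapped: the alkyne `[CH:8]#[C:7]COC` carries a methoxymethyl group on C7, and the alkyne `[CH:8]#[CH:7]` carries a hydrogen at that position. Everything else is shared, including the partner, the carbene `[Cl:4][C:9][Cl:6]`. In both reactions the carbene carbon C9 adds across the alkyne. The new bonds C9-C8 and C9-C7 form, and C8-C7 is drawn triple on the left and double on the right. The products `COC[C:7]1=[CH:8][C:9]1([Cl:4])[Cl:6]` and `[Cl:4][C:9]1([Cl:6])[CH:8]=[CH:7]1` are cyclopropenes, each with three ring atoms. The varied group sits directly on a reacting atom: C7 takes on a new bond in this step.

A chemist looking at two such alkynes has a short list of questions. What does the swap do to the barrier? What do the two transition states look like? How far have the new bonds come there, what charge sits on each reacting carbon, and where does the step end?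

Barriers are counted from the separated molecules; unless something else is named they are given in electronic energy, in the gas phase, at ωB97M-V/def2-TZVP//B3LYP-D3(BJ)/def2-SVP. Setting the two alkynes side by side, from the hydrogen member to the methoxymethyl member the barrier in electronic energy above the separated molecules at ωB97M-V/def2-TZVP//B3LYP-D3(BJ)/def2-SVP in the gas phase goes down by 5.7 kcal/mol, from 6.8 kcal/mol to 1.1 kcal/mol.

Now for the transition states themselves. The bond orders are of Wiberg's kind, in the IAO basis and the charges are IAO charges, at B3LYP-D3(BJ)/def2-SVP. On the way from carbene and alkyne to the ring, the transition state is early in both members. How much of the bonding work on C9-C8 and C9-C7 has been done at that point, taking the pair as one mean for each member? The mean share of their change in bond order that the two forming bonds have made at the transition state of the methoxymethyl member, 18%, is smaller than that at the transition state of the hydrogen member, 28%. And how evenly do those two bonds share that work? The calculation has the synchronicity at the transition state of the hydrogen member, 0.92, is larger than that at the transition state of the methoxymethyl member, 0.80.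

The charges come next, starting where the swap was made. C7 is the carbon that holds the varied group, and the charge on C7 at the transition state of the methoxymethyl member, 0.00 e, is more positive than that at the transition state of the hydrogen member, -0.16 e. Its neighbour C8 has a hydrogen in both alkynes, and the charge on C8 at the transition state of the hydrogen member, -0.13 e, is more positive than that at the transition state of the methoxymethyl member, -0.16 e. Then comes the carbene carbon C9, the atom that bonds to both alkyne carbons: the charge on C9 at the transition state of the hydrogen member, -0.19 e, and that at the transition state of the methoxymethyl member, -0.20 e, are about the same.

Where does the step end? Both products have the two chlorine atoms on C9 and the double bond between C7 and C8. For the finished rings, the reaction energy in electronic energy between the separate, relaxed molecules of the two sides at ωB97M-V/def2-TZVP//B3LYP-D3(BJ)/def2-SVP in the gas phase for the hydrogen member, -64.9 kcal/mol, is higher than that for the methoxymethyl member, -66.9 kcal/mol.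

The energies at the level used for the geometries make a second comparison for the reader to hold against the first: the barrier in electronic energy above the separated molecules at B3LYP-D3(BJ)/def2-SVP in the gas phase for the methoxymethyl member, -5.0 kcal/mol, is lower than that for the hydrogen member, 1.1 kcal/mol.

Does the barrier go along with the share of change in bond order that the two forming bonds have made?

In this pair the lower barrier in electronic energy above the separated molecules at ωB97M-V/def2-TZVP//B3LYP-D3(BJ)/def2-SVP in the gas phase goes with the smaller mean share of their change in bond order that the two forming bonds have made at the transition state.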